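`Clc1ccc(/[CH:2]=[S+:3]/[O-:1])cc1.OC[C:5]#[CH:6]>>OC[C:5]1=[CH:6][C@H:2](c2ccc(Cl)cc2)[S:3][O:1]1`

`Clc1ccc(/[CH:2]=[S+:3]/[O-:1])cc1.FC(F)(F)[C:5]#[CH:6]>>FC(F)(F)[C:5]1=[CH:6][C@H:2](c2ccc(Cl)cc2)[S:3][O:1]1`

As drawn, from left to right, either reaction is a 1,3-dipolar cycloaddition of a sulfine (a thiocarbonyl oxide) to an alkyne.

The sulfine partner is the same in both reactions: C2 carries one hydrogen and a para-chlorophenyl ring and is double-bonded to S3, and S3 carries O1, with the positive formal charge on sulfur and the negative one on oxygen. The other partner in both is a terminal alkyne, with C6 the end carbon that carries a hydrogen and C5 the inner carbon. The bond work is the same as well. Two new bonds form: C2-C6 joins the sulfine carbon to the end carbon of the alkyne, and O1-C5 joins the oxygen to the inner carbon. C2-S3 drops to a single bond, and the triple bond C5-C6 becomes a double bond. No atom leaves. The one change from member to member is the group on C5: a hydroxymethyl group in the hydroxymethyl member, a trifluoromethyl group in the trifluoromethyl member. In each it stands directly on an atom that gains a bond in the reaction, C5 being one end of the new O1-C5 bond. Each product is an uncharged five-membered ring of O1, S3, C2, C6 and C5, with the double bond between C5 and C6 and the chlorophenyl ring on C2, now a stereocentre. The group from the alkyne stays on C5, next to the ring oxygen.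

The level B3LYP-D3(BJ)/def2-SVP and the gas phase apply to every barrier here; each structure is optimised at B3LYP-D3(BJ)/def2-SVP, and the harmonic frequencies are computed on it at the same level; for either member a barrier is the height above the separated molecules; at 1.0 kcal/mol or less a gap counts as too close to call; the free energies are for 298.15 K, each molecule taken as an ideal gas at 1 atm; the free energy, unlike the electronic energy, counts that two separate molecules give up free motion to reach one saddle point.

For the hydroxymethyl member the barrier in electronic energy is 2.4 kcal/mol, for the trifluoromethyl member it is 8.3 kcal/mol, a gap of 5.9 kcal/mol with the hydroxymethyl member as the lower.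

The hydroxymethyl member's barrier stands at 17.0 kcal/mol and the trifluoromethyl member's at 21.5 kcal/mol in free energy; between the two lies a gap of 4.5 kcal/mol, the hydroxymethyl member being the lower.

From electronic energy to free energy the hydroxymethyl member's barrier moves by +14.6 kcal/mol and the trifluoromethyl member's by +13.2 kcal/mol; the gap between the two, counted as the trifluoromethyl member's barrier less the hydroxymethyl member's, changes from +5.9 kcal/mol to +4.5 kcal/mol, by 1.4 kcal/mol.

For the 562 pairs counted in this class, which 457 reactions make up, by size, the median move is 13.5 kcal/mol for a barrier and 0.4 kcal/mol for a gap, and eight gaps of ten move by 0.7 kcal/mol or less; 276 of the pairs have a gap that is called in electronic energy: in free energy the order is kept in 221 of these, turned round in none and too close to call in 55; the count takes in this pair too.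

Should a further pair of this class come up, the gap in free energy is usually found within 0.7 kcal/mol of the gap in electronic energy; the barriers themselves move at least twice as far: 13.5 kcal/mol in the median against 0.4 kcal/mol; how true the harmonic treatment is lies outside these numbers.

The gap of this pair moves by 1.4 kcal/mol, which lies beyond the 0.7 kcal/mol that covers eight cases of ten; the pair's order holds: the hydroxymethyl member has the lower barrier in electronic energy and in free energy.

How often such an estimate holds was counted on some computed cases of the class; for further cases it may hold less often.

A basis as small as def2-SVP describes oxidised sulfur poorly. B3LYP-D3(BJ)/def2-SVP puts the electronic barriers too low: on the same geometries ωB97M-V/def2-TZVP gives 13.4 kcal/mol for the hydroxymethyl member and 17.0 kcal/mol for the trifluoromethyl member.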